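`C/[N:3]=[N+:7](\C)[N-:5]C(=O)CC#N.FC(F)(F)[C:6]#[CH:2]`

The ring of five reacting atoms at the saddle point of this step, N3, N7, N5, C6 and C2, comes from the two molecules of the reaction as drawn: `C/[N:3]=[N+:7](\C)[N-:5]C(=O)CC#N.FC(F)(F)[C:6]#[CH:2]>>C[N:3]1[N:7](C)[N:5](C(=O)CC#N)[C:6](C(F)(F)F)=[CH:2]1`. The step drawn here, read from left to right, is a 1,3-dipolar cycloaddition of an azimine to an alkyne.

Three of these atoms belong to the azimine, `C/[N:3]=[N+:7](\C)[N-:5]C(=O)CC#N`, an open chain of three nitrogens. Two belong to the alkyne, `[CH:2]#[C:6]C(F)(F)F`. In the azimine, N3 carries a methyl group and is drawn with a double bond to N7. N7 carries another methyl group and the formal positive charge. N5, at the other end of the chain, carries the formal negative charge and an acyl group: the carbonyl carbon is bonded directly to N5, and beyond the carbonyl group stand a methylene group and then a cyano group. The alkyne is terminal. C2 carries its hydrogen and C6 carries a trifluoromethyl group, so the two ends of the triple bond differ, as do the two ends of the nitrogen chain.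

Two bonds form in this step. N3-C2 joins the end of the chain that bears the methyl group to the alkyne carbon that bears the hydrogen, and N5-C6 joins the end that bears the acyl group to the carbon that bears the trifluoromethyl group. No bond breaks as drawn. N3-N7 drops to a single bond. C2-C6, a triple bond in the alkyne, drops to a double bond. N7-N5 is drawn as a single bond on both sides of the arrow.

The product, `C[N:3]1[CH:2]=[C:6](C(F)(F)F)[N:5](C(=O)CC#N)[N:7]1C`, is a five-membered ring of three nitrogens and two carbons, drawn without formal charges. Its methyl groups stand on N3 and N7, the acyl group on N5, the trifluoromethyl group on C6 and the hydrogen on C2. N5 and C6 are neighbours in that ring, so the acyl group and the trifluoromethyl group stand on adjacent ring atoms. The cyano group stands on the methylene group, away from the reacting atoms.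

How far a bond has come means the share that it has made of its change in Wiberg bond order between the path's two ends; energies are electronic, at B3LYP-D3(BJ)/def2-SVP, in the gas phase, counted from the complex of the two partners. 11.9 kcal/mol up to the saddle point, -55.2 kcal/mol from end to end of the path. At the saddle point N3-C2 measures 2.10 Å (bond order 0.35) and N5-C6 measures 2.22 Å (bond order 0.26). 28%: so far, on the mean, the two forming bonds have come at the saddle point; over 158 steps of the class, computed alike, the median is 30%, and the middle eight tenths run from 28% to 32%: this step lies at the lower edge of that span, within a point of its end. Halved at the median of their reaction energies, -51.5 kcal/mol, these steps show a median of 29% at the saddle points of the more downhill half and of 30% in the other half: within a point of each other: in this class the two halves do not part; this step is of the more downhill half. The 87 classes computed alike, cut in three by their median reaction energies: in the most downhill third (-107.9 kcal/mol to -31.5 kcal/mol) the classes' saddle points lie at a median of 27%, in the middle third at 39%, in the third at the uphill end (-9.5 kcal/mol to +39.7 kcal/mol) at 51%; this step's class, at -51.5 kcal/mol, is of the first third; for related steps textbooks know this direction, the more downhill the earlier the saddle point, as the Hammond postulate. Eight of ten or more of the steps of this step's class keep within 2 points of its median; allow for as much on a next step of the class.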